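Start with the groups that the drawing puts on the reacting atoms: `C[C@@:6]1(C(F)(F)C(F)(F)F)[CH:3]=[CH:7][CH2:1]1>>C/[C:6](C(F)(F)C(F)(F)F)=[CH:3]\[CH:7]=[CH2:1]`. As drawn, from left to right, this step is an electrocyclic ring opening of a cyclobutene.

What does the four-membered ring hold? Four carbons: C6, C3, C7 and C1, in that order around the ring. C6 is the substituted one. It bears a methyl group and a pentafluoroethyl group, and its ring bonds to C3 and C1 complete its four neighbours. Those four neighbours are all different, and the drawing gives C6 a defined configuration. No fluorine sits on a reacting atom: two stand on the carbon attached to C6, and three on the carbon beyond it. Next to C6 stands C3, a ring carbon with one hydrogen, joined by the ring's double bond to C7, which also bears one hydrogen. C1 is a methylene carbon, bonded to both C7 and C6, and it bears nothing but its two hydrogens.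

Which bonds change? C6-C1 breaks, and that opens the ring. C6-C3 rises to a double bond, C7-C1 rises to a double bond, and C3-C7 drops to a single bond.

What is new in the product? It is an open chain of four carbons with a methylene end at C1, while C6 now holds its methyl and pentafluoroethyl groups on a double-bonded carbon and is a stereocentre no longer. The drawing places the methyl group on the same side of C6-C3 as C7.

Barriers from the reactant at its lowest located minimum, in electronic energy, in the gas phase, on geometries optimised at B3LYP-D3(BJ)/def2-SVP. Between B3LYP-D3(BJ)/def2-SVP and B3LYP-D3(BJ)/def2-TZVP this step's barrier moves by -1.8 kcal/mol: from 38.8 kcal/mol to 37.0 kcal/mol. For that change the class's median is -2.1 kcal/mol over 208 steps computed alike; eight of ten lie between -2.4 kcal/mol and -1.6 kcal/mol; this step lies inside that span. A next step of this class computed alike: its barrier at B3LYP-D3(BJ)/def2-SVP plus the class's median, give or take 0.5 kcal/mol, is what to expect at B3LYP-D3(BJ)/def2-TZVP: it held in eight of ten or more of these steps. On this step itself 38.8 kcal/mol with the median added gives 36.7 kcal/mol, 0.3 kcal/mol from the 37.0 kcal/mol at B3LYP-D3(BJ)/def2-TZVP: within that allowance.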